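`COC[c:7]1[n:3][s:6][c:5](=O)[o:4]1`

Bonds to track by label: C7-O4, S6-C5, C7-N3 and C5-O4, all in `COC[c:7]1[n:3][s:6][c:5](=O)[o:4]1>>COC[C:7]#[N+:3][S-:6].O=[C:5]=[O:4]`. The step drawn here, read from left to right, is a loss of carbon dioxide from a 1,3,4-oxathiazol-2-one to a nitrile sulfide.

The reactant, `COC[c:7]1[n:3][s:6][c:5](=O)[o:4]1`, is a single five-membered ring holding two carbons, one nitrogen, one sulfur and one oxygen, with a carbonyl oxygen outside the ring and one side chain. Going round by label: C7, N3, S6, C5, O4, then back to C7. So C7 has N3 and O4 as ring neighbours, and C5 has S6 and O4. No ring atom bears a hydrogen. C7 carries the side chain, a methoxymethyl group: a methylene attached to the ring, then an ether oxygen, then a methyl. None of its atoms has a label, and it is drawn the same on both sides of the arrow. C5 carries the carbonyl oxygen, also unlabelled, and that carbon-oxygen bond is drawn double on both sides. The nitrogen-sulfur bond also stands on both sides, so N3 stays attached to S6. The reactant has no formal charge on any atom.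

Two bonds break, both in the ring: C7-O4 and S6-C5. Those two cuts divide the ring into two fragments, one with C5 and O4, the other with C7, N3 and S6. New in `O=[C:5]=[O:4]`: C5-O4 rises to a double bond, so C5 now bears two double bonds to oxygen and nothing else. New in `COC[C:7]#[N+:3][S-:6]`: C7-N3 is a triple bond, N3 bears a formal positive charge, and S6 is a chain end with a formal negative charge and a single neighbour.

In this class one molecule passes through the saddle point; level, geometries and harmonic frequencies: B3LYP-D3(BJ)/def2-SVP; an ideal gas, 298.15 K, 1 atm; barriers count from the reactant at its lowest located minimum. The Gibbs free energy of activation is the electronic barrier plus the changes in zero-point energy and thermal enthalpy, plus the entropy term, which is minus the temperature times the change in entropy. In electronic energy 34.5 kcal/mol, in free energy 31.3 kcal/mol: this reaction's correction comes to -3.2 kcal/mol. One molecule keeps its translation and nearly all its rotation: the entropy term alone comes to -1.5 kcal/mol. Over 197 counted reactions of the class: a median of -3.4 kcal/mol, -4.0 kcal/mol to -2.9 kcal/mol for four in five; here it lies inside that range. Among these reactions a correction of -3.4 kcal/mol brought the electronic barrier to the one in free energy, within a margin of 0.6 kcal/mol, in at least four cases in five. Here: 34.5 kcal/mol less 3.4 kcal/mol leaves 31.1 kcal/mol, against 31.3 kcal/mol computed: 0.2 kcal/mol apart, inside the margin. On the same geometries the more reliable ωB97M-V/def2-TZVP gives this step an electronic barrier of 41.9 kcal/mol.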